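`C[C:1]#[N+:5][O-:6].O=C/[CH:2]=[CH:7]/C(F)(F)F>>C[C:1]1=[N:5][O:6][C@H:7](C(F)(F)F)[C@H:2]1C=O`

`C[C:1]#[N+:5][O-:6].O=C/[CH:2]=[CH:7]/c1ccco1>>C[C:1]1=[N:5][O:6][C@H:7](c2ccco2)[C@H:2]1C=O`

The two reactions shown share their class: either one, taken from left to right as drawn, is a 1,3-dipolar cycloaddition of a nitrile oxide to an alkene.

The single change between the two structures is the group on C7: a trifluoromethyl group in the trifluoromethyl member, a 2-furyl ring in the 2-furyl member. On the left-hand side of each reaction stand two separate molecules. One is the nitrile oxide, the same in both members, a chain of C1, N5 and O6 with a methyl group on C1, a positive formal charge on N5 and a negative one on O6. The other is an alkene, with an aldehyde group on C2 and the changed group on C7. On the right-hand side stands a single molecule, built on a ring of five atoms: C1, N5, O6, C7 and C2. Two bonds are new there, C1-C2 and O6-C7. C2-C7 drops to a single bond. C1-N5, drawn triple on the left-hand side, is drawn double on the right-hand side, and both formal charges are gone. On each side the changed group is bonded directly to C7, an atom whose bonds change: an alkene carbon on the left-hand side, a ring carbon beside O6 on the right-hand side.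

Neither the kind of energy nor the medium changes: each number is an electronic reaction energy in the gas phase; a reaction energy is, for both members, the difference between the separate, relaxed molecules of the two sides, left-hand side subtracted from right-hand side; two reaction energies within 1.0 kcal/mol of each other are too close to call; otherwise the more negative one is named as the lower; the four numbers rest on the structures optimised at B3LYP-D3(BJ)/def2-SVP.

At B3LYP-D3(BJ)/def2-SVP the trifluoromethyl member shows a reaction energy of -40.4 kcal/mol, the 2-furyl member one of -30.4 kcal/mol: a difference of 10.0 kcal/mol, and the trifluoromethyl member lies lower.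

The trifluoromethyl member's reaction energy at ωB97M-V/def2-TZVP amounts to -46.9 kcal/mol, the 2-furyl member's to -39.6 kcal/mol: a difference of 7.3 kcal/mol, and the trifluoromethyl member lies lower.

On paper, the 2-furyl member's reaction forwards and the trifluoromethyl member's backwards add up to an exchange, whose energy is the 2-furyl member's reaction energy less the trifluoromethyl member's.

From B3LYP-D3(BJ)/def2-SVP to ωB97M-V/def2-TZVP, -6.5 kcal/mol is the shift of the trifluoromethyl member's reaction energy and -9.2 kcal/mol that of the 2-furyl member's; with its sign, the difference is +10.0 kcal/mol before and +7.3 kcal/mol after the change, 2.7 kcal/mol apart.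

In this class, where 865 pairs of 961 reactions are counted, one reaction energy shifts by 7.1 kcal/mol and a pair's difference by 0.5 kcal/mol (median sizes); in eight pairs out of ten the difference changes by 1.1 kcal/mol at most; ranking is possible at B3LYP-D3(BJ)/def2-SVP for 624 pairs: at ωB97M-V/def2-TZVP the ranking comes out the same in 542, opposite in none, too close to call in 82; this pair is part of that count.

Looking ahead to the next pair of this class, the difference at ωB97M-V/def2-TZVP can be put equal to the one at B3LYP-D3(BJ)/def2-SVP, a rule that is off by 1.1 kcal/mol or less eight times out of ten; the lower member stays the lower in 542 of 624 pairs that can be ranked; one reaction energy alone shifts by 7.1 kcal/mol in the median, at least double the 0.5 kcal/mol of a difference; the counts compare one setting with the other and give no verdict on either level.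

This pair's own difference changes by 2.7 kcal/mol between the two settings, outside the rule's 1.1 kcal/mol; at B3LYP-D3(BJ)/def2-SVP as at ωB97M-V/def2-TZVP, the lower reaction energy belongs to the trifluoromethyl member.

How often such an estimate holds was counted on some computed cases of the class; for further cases it may hold less often.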